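The bonds to make and break can be read off `CO[C:2]([CH2:3][C@@H:7](c1ccccc1)[CH:4]=[CH2:9])=[CH2:6]>>CO[C:2](=[CH2:3])[CH2:6][CH2:9]/[CH:4]=[CH:7]/c1ccccc1`: C9-C6 forms, and C7-C3 breaks. In the same step C9-C4 drops to a single bond, C2-C6 drops to a single bond, C4-C7 rises to a double bond, and C3-C2 rises to a double bond. The methoxy group stands on C2 and the phenyl group on C7.

As drawn, from left to right, this step is a Cope rearrangement.

The reacting atoms C2, C3, C7, C4, C9 and C6 form a ring at the transition state, with a boat shape. How high does this saddle point lie, and can one number say it? The level is ωB97M-V/def2-TZVP//B3LYP-D3(BJ)/def2-SVP in the gas phase and the energies are given in electronic energy, unless something else is named; a barrier is counted from the reactant at its lowest located minimum. The climb to the saddle point comes out as a 44.6 kcal/mol barrier in electronic energy above the reactant at its lowest located minimum at ωB97M-V/def2-TZVP//B3LYP-D3(BJ)/def2-SVP in the gas phase.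

What becomes of that figure as further terms join the bare electronic energy? With zero-point energy included, the calculation has a 43.1 kcal/mol barrier in electronic energy with zero-point energy above the reactant at its lowest located minimum at ωB97M-V/def2-TZVP//B3LYP-D3(BJ)/def2-SVP in the gas phase. Going from electronic energy to electronic energy with zero-point energy at B3LYP-D3(BJ)/def2-SVP in the gas phase lowers the barrier, counted from the reactant at its lowest located minimum, by 1.5 kcal/mol.

The next kind of energy is enthalpy. The enthalpy of activation is the enthalpy of the transition state minus that of the reactant, where zero-point and thermal energy join the electronic energy. For this step the computed value is a 42.7 kcal/mol barrier in enthalpy above the reactant at its lowest located minimum at ωB97M-V/def2-TZVP//B3LYP-D3(BJ)/def2-SVP in the gas phase. Going from electronic energy to enthalpy at B3LYP-D3(BJ)/def2-SVP in the gas phase lowers the barrier, counted from the reactant at its lowest located minimum, by 1.9 kcal/mol.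

Where does the free energy place the saddle point? The harmonic treatment gives a 44.2 kcal/mol barrier in free energy (harmonic, 1 atm) above the reactant at its lowest located minimum at ωB97M-V/def2-TZVP//B3LYP-D3(BJ)/def2-SVP in the gas phase. Going from electronic energy to free energy (harmonic, 1 atm) at B3LYP-D3(BJ)/def2-SVP in the gas phase moves the barrier, counted from the reactant at its lowest located minimum, by 0.4 kcal/mol, which counts as about the same.

How do the low modes enter? Treated after Grimme, they give a 43.8 kcal/mol barrier in free energy (low modes after Grimme, 1 atm) above the reactant at its lowest located minimum at ωB97M-V/def2-TZVP//B3LYP-D3(BJ)/def2-SVP in the gas phase.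

And the standard state? The molar standard state gives a 44.2 kcal/mol barrier in free energy (harmonic, 1 M) above the reactant at its lowest located minimum at ωB97M-V/def2-TZVP//B3LYP-D3(BJ)/def2-SVP in the gas phase and, with the low modes after Grimme, a 43.8 kcal/mol barrier in free energy (low modes after Grimme, 1 M) above the reactant at its lowest located minimum at ωB97M-V/def2-TZVP//B3LYP-D3(BJ)/def2-SVP in the gas phase.

From where is the climb counted? The path has a minimum at its reactant end, which is a starting point of its own. Counting from that point, the calculation has a 38.2 kcal/mol barrier in electronic energy above the minimum at the reactant end of the path at ωB97M-V/def2-TZVP//B3LYP-D3(BJ)/def2-SVP in the gas phase.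

Where does the step lead?

The step has a -8.6 kcal/mol reaction energy in electronic energy between the minima at the two ends of the path at ωB97M-V/def2-TZVP//B3LYP-D3(BJ)/def2-SVP in the gas phase.

It also has a -10.4 kcal/mol reaction energy in electronic energy between the minima at the two ends of the path at B3LYP-D3(BJ)/def2-SVP in the gas phase.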